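Look at the two molecules as drawn before you think about any energy. In `c1ccc([N+:7](=[CH2:8])[O-:6])cc1` the nitrogen N7 carries a phenyl ring, a formally negative oxygen O6 and a methylene carbon C8 that bears nothing but hydrogen. In `CC/[CH:4]=[CH:5]/C=O` the double bond C5-C4 has an ethyl group on C4 and the aldehyde group on C5. What has to happen? C8-C5 forms and O6-C4 forms, and the product `CC[C@H]1ON(c2ccccc2)C[C@@H]1C=O` holds a five-membered ring with the aldehyde and the ethyl group on neighbouring ring carbons.

How high would you put the climb from the structures alone? The forecaster reasoned that the aldehyde makes the alkene electron-poor, and it reasoned that the unsubstituted carbon end keeps the dipole small. It expected only a mild cost from the ethyl group. For the reaction energy, the forecaster argued that two new sigma bonds in place of two pi bonds should release much energy, and it thought that the lost conjugation of the enal would temper this.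

Now you need a convention: the level is ωB97M-V/def2-TZVP//B3LYP-D3(BJ)/def2-SVP in the gas phase and the energies are given in electronic energy, unless something else is named; a barrier is counted from the separated molecules. For this exo saddle point, with the aldehyde's carbonyl group s-trans to the double bond C5-C4, the calculation arrives at a barrier in electronic energy above the separated molecules at ωB97M-V/def2-TZVP//B3LYP-D3(BJ)/def2-SVP in the gas phase that comes to 7.2 kcal/mol. On the climb, the blind forecast of 15.0 kcal/mol for the barrier in electronic energy above the separated molecules at ωB97M-V/def2-TZVP//B3LYP-D3(BJ)/def2-SVP in the gas phase came out 7.8 kcal/mol too high. The other side of the step has a reaction energy in electronic energy between the separate, relaxed molecules of the two sides at ωB97M-V/def2-TZVP//B3LYP-D3(BJ)/def2-SVP in the gas phase that comes to -36.8 kcal/mol. The blind forecast of -29.0 kcal/mol for the reaction energy in electronic energy between the separate, relaxed molecules of the two sides at ωB97M-V/def2-TZVP//B3LYP-D3(BJ)/def2-SVP in the gas phase came out 7.8 kcal/mol too high.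

From where else can you count? The two partners form a complex on their way, and the same saddle point then stands at a barrier in electronic energy above the complex of the two partners at ωB97M-V/def2-TZVP//B3LYP-D3(BJ)/def2-SVP in the gas phase that comes to 15.5 kcal/mol.

What do other levels make of the same geometries? You find that with the saddle point and the minima on both sides kept as optimised at B3LYP-D3(BJ)/def2-SVP, the barrier in electronic energy above the separated molecules in the gas phase comes to 2.0 kcal/mol at B3LYP-D3(BJ)/def2-SVP, 6.5 kcal/mol at B3LYP-D3(BJ)/def2-TZVP, 4.7 kcal/mol at ωB97X-D/def2-SVP and 7.2 kcal/mol at ωB97M-V/def2-TZVP. Against the geometry's own level, in electronic energy in the gas phase, the change from B3LYP-D3(BJ)/def2-SVP to B3LYP-D3(BJ)/def2-TZVP//B3LYP-D3(BJ)/def2-SVP raises the barrier, counted from the separated molecules, by 4.5 kcal/mol. Keeping the basis and exchanging the functional, in electronic energy in the gas phase, the change from B3LYP-D3(BJ)/def2-SVP to ωB97X-D/def2-SVP//B3LYP-D3(BJ)/def2-SVP raises the barrier, counted from the separated molecules, by 2.7 kcal/mol.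

And a medium around the molecules? For the toluene continuum, going from the gas phase to the SMD (solvation model based on density) continuum model of toluene at B3LYP-D3(BJ)/def2-SVP, in electronic energy, raises the barrier, counted from the separated molecules, by 1.5 kcal/mol. For the acetonitrile continuum, going from the gas phase to the SMD (solvation model based on density) continuum model of acetonitrile at B3LYP-D3(BJ)/def2-SVP, in electronic energy, raises the barrier, counted from the separated molecules, by 2.0 kcal/mol.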